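Student: If I only have the drawn structures of `C[CH2:3][C@@H:2](N)[CH:6]=O>>C/[CH:3]=[CH:2]\N.O=[CH2:6]`, how high a barrier and what kind of saddle point come out, and how does that compare with a guess made blind?

Tutor: Let me begin with the first thought of a forecaster who saw only the structures. The forecaster pictured a tight ring of four atoms in which the hydrogen would have to bridge two carbons at a sharp angle. It reasoned that such a bridge should be costly, so the barrier should be high. The forecaster thought that the amino group might stabilise the carbon that gives up the formyl group, yet it expected the barrier to stay high in spite of that. The forecaster assumed that the step would cost energy, so it expected a transition state that resembles the products. The forecaster concluded that the carbon-carbon bond to the formyl carbon should already be stretched well beyond a normal single bond. It expected the new bond from that carbon to hydrogen to be only moderately longer than in the finished product.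

Now set the drawn structures side by side. The reactant is `C[CH2:3][C@@H:2](N)[CH:6]=O`. The products are `C/[CH:3]=[CH:2]\N` and `O=[CH2:6]`. Between these pictures C6-H3 forms, C3-H3 breaks and C2-C6 breaks, and C2-C3 rises to a double bond. The reacting atoms C3, C2, C6 and H3 make up a ring of four atoms at the transition state.

What does that ring look like? The calculation gives 1.25 Å for C6-H3 and 1.65 Å for C3-H3 and 1.73 Å for C2-C6 at the transition state. To say what these distances mean for the bonding we need a convention: the charges are IAO charges and the bond orders are of Wiberg's kind, in the IAO basis, at B3LYP-D3(BJ)/def2-SVP on the data set's geometries. For the hydrogen that changes partner, the calculation gives a bond order of 0.61 for C6-H3 at the transition state and a bond order of 0.23 for C3-H3. For the carbon skeleton it gives a bond order of 0.64 for C2-C6 and a bond order of 1.15 for C2-C3. On how far each has come: C6-H3 has made 67% of its change in bond order, and C3-H3 has made 76% of its change in bond order. For the carbon-carbon bond, C2-C6 has made 33% of its change in bond order. At the transition state, C2-C6 is less advanced than C6-H3, and at the transition state, C2-C6 is less advanced than C3-H3. Over the whole ring, on average the three forming and breaking bonds stand at 59% of their change in bond order at the transition state. The charges on the ring atoms come out as 0.07 e on H3, -0.03 e on C3 and -0.06 e on C2, and the formyl carbon carries 0.11 e on C6.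

With the geometry in hand we can ask about energy. A word on convention: what follows is electronic energy at B3LYP-D3/TZVP in the gas phase wherever nothing else is named, with each barrier counted from the reactant as the data set optimised it on its own. The energies are the RGD1 data set's own, at B3LYP-D3/TZVP; the set assigned the saddle point to this reaction with a trained classifier and reports no path followed from it at a DFT level; bond orders and charges are ours, at B3LYP-D3(BJ)/def2-SVP on the data set's geometries. For the forward step the calculation gives a barrier of 75.0 kcal/mol in electronic energy at B3LYP-D3/TZVP in the gas phase (above the reactant as the data set optimised it on its own). For the balance of the two sides it gives a reaction energy of 25.0 kcal/mol in electronic energy at B3LYP-D3/TZVP in the gas phase (between the molecules of the two sides, each as the data set optimised it on its own). For the back reaction it gives a reverse barrier of 50.0 kcal/mol in electronic energy at B3LYP-D3/TZVP in the gas phase (above the separate products, each as the data set optimised it on its own).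

Now the verdicts, item by item. On the height: the blind forecast of 77.0 kcal/mol for the barrier in electronic energy at B3LYP-D3/TZVP in the gas phase (above the reactant as the data set optimised it on its own) came out 2.0 kcal/mol too high, which counts as a hit. On the bond to hydrogen at the formyl carbon: the blind forecast of 1.40 Å for C6-H3 at the transition state came out 0.15 Å too long, which counts as a hit. On the carbon-carbon bond: the forecast of 2.25 Å for C2-C6 came out 0.52 Å too long. On the look of the saddle point: the blind forecast that the transition state would be late does not hold: the transition state is central.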